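Which bonds change in the step `[H]/N=[CH:5]\[CH:4]=[CH:3]/[O:8]O>>[CH:3]#[CH:4].[H]/N=[CH:5]\[O:8]O`, and what barrier does it carry? C3 bears the hydroperoxy group through O8, C5 bears the imine group, and C4 stands between C3 and C5. The steps of one class all share one pattern of changing bonds between the same elements; in this step a carbon-oxygen bond forms, a carbon-carbon bond breaks, a carbon-oxygen bond breaks and a carbon-carbon double bond becomes a triple bond; the members are steps that start from one molecule, taken from a public data set and computed anew. The class takes in which changing bonds share an atom and leaves out all else in a structure; in size the members go up to 10 non-hydrogen atoms.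

The reactant `[H]/N=[CH:5]\[CH:4]=[CH:3]/[O:8]O` is a single open chain of six non-hydrogen atoms, with the imine nitrogen and its own hydrogen at one end and the hydroxyl oxygen of the hydroperoxy group at the other, and it carries no formal charge. Its C3-C4 double bond is drawn with C5 and O8 on the same side. The reacting atoms are C3, C4, C5 and O8, and at the saddle point they form a ring of four atoms. C5-O8 forms, C5-C4 breaks and C3-O8 breaks. The step takes one molecule to two. C3-C4 becomes a triple bond, and these two carbons leave as ethyne, `C#C`, each bearing one hydrogen. The other product, `[H]/N=[CH:5]\[O:8]O`, is a chain of four non-hydrogen atoms in which C5 now bears the imine nitrogen, one hydrogen and the hydroperoxy group.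

In this class one molecule passes through the saddle point; level, geometries and harmonic frequencies: B3LYP-D3(BJ)/def2-SVP; an ideal gas, 298.15 K, 1 atm; barriers count from the minimum at the reactant end of the path. Zero-point energy, thermal enthalpy and entropy all change on the way up; the first two changes, and minus the temperature times the third, make the electronic barrier a free energy of activation. A correction of -3.2 kcal/mol leads from this step's barrier of 92.0 kcal/mol in electronic energy to 88.8 kcal/mol in free energy. Among 78 steps of this class the correction runs from -4.5 kcal/mol to -2.0 kcal/mol in four cases of five, with -3.0 kcal/mol as its median; the step told here lies inside that range. The rule to carry over: electronic barrier less 3.0 kcal/mol gives the barrier in free energy, within 1.5 kcal/mol for at least four in five counted steps. Applied here the rule yields 89.0 kcal/mol, the calculation 88.8 kcal/mol; that leaves 0.2 kcal/mol, which is inside the margin.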